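The reactant `C/[C:8](O)=[N:3]\[CH:7]=[CH:2]\C` is a chain of four reacting atoms, C8, N3, C7 and C2. C8 carries a hydroxyl group and a methyl group and is doubly bonded to N3. N3 is singly bonded to C7, and C7 is doubly bonded to C2, which carries a methyl group and a hydrogen. C7 carries the hydrogen H7.

From this one structure two ring closures are drawn. In channel 1 the bond C8-C2 forms, and the product `C[C:8]1(O)[N:3]=[CH:7][CH:2]1C` holds a ring of four atoms. Between reactant and product C8-N3 drops to a single bond, C7-N3 rises to a double bond and C7-C2 drops to a single bond. In channel 2 the bond C8-C7 forms, C7-H7 breaks and C2-H7 forms. The product `C[C:8]1(O)[N:3]=[C:7]1[CH2:2]C` holds a ring of three atoms, made of C8, N3 and C7, with an ethyl group on C7.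

The forecaster reasoned that channel 1 needs no bond to break and would be charged only with the new ring and the lost conjugation. The forecaster argued that channel 2 would be very demanding, since a hydrogen should bridge two carbons while a three-membered ring with a double bond inside it is compressed. The forecaster mistakenly thought that nothing in the structure would stabilise the carbene-like character of C7, though the neighbouring N3 can stabilise a carbene there by donating its lone pair. The forecaster expected that channel 1 would have the lower barrier, with a clear gap between the two.

On the energies, what follows is electronic energy at B3LYP-D3/TZVP in the gas phase wherever nothing else is named, with each barrier counted from the reactant as the data set optimised it on its own. The energies are the RGD1 data set's own, at B3LYP-D3/TZVP; the set assigned each saddle point to its reaction with a trained classifier and reports no path followed from any of them at a DFT level; bond orders and charges are ours, at B3LYP-D3(BJ)/def2-SVP on the data set's geometries. The two barriers side by side: the blind forecast that channel 1 would have the lower barrier holds: the barrier in electronic energy at B3LYP-D3/TZVP in the gas phase (above the reactant as the data set optimised it on its own) on channel 1, 36.4 kcal/mol, is lower than that on channel 2, 88.9 kcal/mol. As to the distance between them, the blind forecast of 20.0 kcal/mol for the gap by which channel 1 would lie below the other, both barriers taken in electronic energy at B3LYP-D3/TZVP in the gas phase (above the reactant as the data set optimised it on its own), came out 32.5 kcal/mol too small. In the calculation channel 1 has the lower barrier of the two channels told here, and the barrier in electronic energy at B3LYP-D3/TZVP in the gas phase (above the reactant as the data set optimised it on its own) of channel 2 lies 52.5 kcal/mol above that of channel 1.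

What sets the two saddle points apart is read from the bonds; bond orders are Wiberg bond orders in the IAO basis, at B3LYP-D3(BJ)/def2-SVP on the data set's geometries. At the saddle point of channel 1 the reacting atoms form a ring of four atoms, and C8-C2 stands at 51% of its change in bond order at the transition state of channel 1. Channel 2 has three bonds to ask about: C8-C7 stands at 79% of its change in bond order at the transition state of channel 2, C7-H7 stands at 36% of its change in bond order, and C2-H7 stands at 28% of its change in bond order. The ring bond set against the bond to hydrogen that breaks: at the transition state of channel 2, C8-C7 is further along than C7-H7. Against the new bond to hydrogen, at the transition state of channel 2, C2-H7 is less advanced than C8-C7. Over the three bonds, the three forming and breaking bonds have made 48% of their change in bond order on average at the transition state of channel 2, and the calculation assigns a synchronicity of 0.67 at the transition state of channel 2. On position, the transition state is central in both channels. For the product sides, the reaction energy in electronic energy at B3LYP-D3/TZVP in the gas phase (between the molecules of the two sides, each as the data set optimised it on its own) on channel 1, 15.1 kcal/mol, is lower than that on channel 2, 21.6 kcal/mol.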